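`C/[CH:4]=[CH:5]/[CH2:3][SiH:6](C)C>>C[C@@H:4]([CH:5]=[CH2:3])[SiH:6](C)C`

`C[SiH:6](C)[CH2:3]/[CH:5]=[CH:4]/c1cccc([N+](=O)[O-])c1>>C[SiH:6](C)[C@H:4](c1cccc([N+](=O)[O-])c1)[CH:5]=[CH2:3]`

Taken from left to right as drawn, the one reaction is a 1,3-silyl shift of an allylsilane and so is the other.

One group separates the two reactions: the methyl member has a methyl group on C4, and the 3-nitrophenyl member has a 3-nitrophenyl group on that same atom. On the left-hand side of each stands an open-chain allylsilane. Its silicon atom Si6, which bears two methyl groups and a hydrogen, is attached to the methylene carbon C3; C3 is joined to C5 by a single bond, and C5 to C4 by a double bond. On the right-hand side of each stands an isomer of that molecule, with Si6 attached to C4 and with C5 and C3 making up a terminal vinyl group on C4. The Si6-C4 bond forms and the Si6-C3 bond breaks. C3-C5 rises to a double bond and C5-C4 drops to a single bond. On the right-hand side, C4 is a saturated carbon bearing four different groups: a hydrogen, the silyl group, the vinyl group and the group that differs between the members. That group sits directly on C4 on both sides of each reaction, on an atom whose bonds change. The nitro group of the 3-nitrophenyl member stands on the ring carbon two ring bonds from the one attached to C4.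

Either member's reaction energy is a difference between the reactant and the product, each at its lowest located minimum: right-hand side less left-hand side; the four reaction energies are electronic energies, computed for the gas phase; the same structures, those optimised at B3LYP-D3(BJ)/def2-SVP, are used at both levels; two reaction energies within 1.0 kcal/mol of each other are too close to call; otherwise the more negative one is named as the lower.

At B3LYP-D3(BJ)/def2-SVP the methyl member shows a reaction energy of 3.6 kcal/mol, the 3-nitrophenyl member one of 5.5 kcal/mol: the methyl member is lower in reaction energy by 1.9 kcal/mol.

At ωB97M-V/def2-TZVP the reaction energy of the methyl member is 3.2 kcal/mol and that of the 3-nitrophenyl member 4.0 kcal/mol; with a difference of 0.8 kcal/mol no lower member is named.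

The 3-nitrophenyl member's reaction energy less the methyl member's equals the energy of an exchange on paper, in which the 3-nitrophenyl member's reaction runs forwards and the methyl member's backwards.

The step from B3LYP-D3(BJ)/def2-SVP to ωB97M-V/def2-TZVP changes the reaction energy of the methyl member by -0.4 kcal/mol and that of the 3-nitrophenyl member by -1.5 kcal/mol: the difference goes from +1.9 kcal/mol to +0.8 kcal/mol, a change of 1.1 kcal/mol.

The count for this class covers 245 pairs built from 186 reactions: the median sizes are 0.8 kcal/mol for the shift of a reaction energy and 0.6 kcal/mol for the change of a difference; in eight pairs out of ten the change stays at 1.6 kcal/mol or less; ranking is possible at B3LYP-D3(BJ)/def2-SVP for 137 pairs: at ωB97M-V/def2-TZVP the ranking comes out the same in 94, opposite in none, too close to call in 43; this pair is part of that count.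

In the case of one more pair from this class, the difference at B3LYP-D3(BJ)/def2-SVP serves as the estimate at ωB97M-V/def2-TZVP, to within 1.6 kcal/mol eight times out of ten; the ranking is kept in 94 of 137 ranked pairs; one reaction energy alone shifts by 0.8 kcal/mol in the median, more than the 0.6 kcal/mol of a difference but short of double; whether either level is right in itself, these counts do not say.

This pair's own difference changes by 1.1 kcal/mol between the two settings, within the rule's 1.6 kcal/mol; the ranking that can be given at B3LYP-D3(BJ)/def2-SVP, with the methyl member lower, is too close to call at ωB97M-V/def2-TZVP.

How often such an estimate holds was counted on some computed cases of the class; for further cases it may hold less often.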